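`CS[C:6]([O:9][CH2:2][C:7](C(C)C)=[CH2:3])=[S:5]`

How far along its path does the saddle point of this rearrangement lie, and does the step go with the others of its class?

Begin with the ring in which the bonds change: at the saddle point the reacting atoms S5, C6, O9, C2, C7 and C3 form a ring of six, and you can find each of them in the reaction as drawn, `CS[C:6]([O:9][CH2:2][C:7](C(C)C)=[CH2:3])=[S:5]>>CS[C:6](=[O:9])[S:5][CH2:3][C:7](C(C)C)=[CH2:2]`. As drawn, from left to right, this step is a concerted [3,3] rearrangement of an O-allylic thiono compound to the S-allylic thiolo compound.

Read the reactant atom by atom, `[CH2:3]=[C:7]([CH2:2][O:9][C:6](=[S:5])SC)C(C)C`. C6 is a thiocarbonyl carbon. It has a double bond to S5, a single bond to O9, and a methylthio group as its third substituent. From O9 the chain runs to C2, a methylene carbon, and on to C7. C7 carries a double bond to C3, a methylene end with two hydrogens, and it also bears an isopropyl group.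

Now read the product the same way, `[CH2:2]=[C:7]([CH2:3][S:5][C:6](=[O:9])SC)C(C)C`. C6 has a double bond to O9, a single bond to S5, and the same methylthio group. S5 is joined to C3, C3 to C7, and C7 has a double bond to C2, which is the methylene end in this molecule. The isopropyl group is still on C7.

Set the two drawings side by side and the changes can be named. One new bond forms, S5-C3, between the sulfur and the methylene carbon at the far end of the allylic unit. One bond breaks, O9-C2. Around the ring, C6-O9 rises to a double bond and S5-C6 drops to a single bond. C2-C7 rises to a double bond and C7-C3 drops to a single bond.

Next, look at what the reacting atoms bear. C2 and C3 each carry two hydrogens and no other group. O9 and S5 carry nothing beyond their ring neighbours. The two substituents are on C6, with its methylthio group, and on C7, with its isopropyl group.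

The ring at the saddle point is a boat: its six atoms lie roughly as in the boat form of cyclohexane, not as in its chair form. A path runs from that saddle point down to the reactant at one end and the product at the other. How far have S5-C3 and O9-C2 come on that path?

At B3LYP-D3(BJ)/def2-SVP in the gas phase: electronic energies, counted from the minimum at the reactant end of the path; a bond's progress is the share made of its change in Wiberg bond order between the path's two ends. The step has a barrier of 25.4 kcal/mol and a reaction energy of -10.6 kcal/mol. The saddle point in numbers: S5-C3 2.62 Å (bond order 0.27) and O9-C2 1.95 Å (bond order 0.39). On the mean the two forming and breaking bonds have come 42% of their way at the saddle point; the 205 steps of its class computed alike show a median of 42%, eight of ten between 40% and 44%: this step lies inside that span. These steps split at their median reaction energy, -11.7 kcal/mol: the more downhill half has its saddle points at a median of 41%, the other half at 43%: 2 points apart, the more downhill half the less far along, but step by step the tie is weak (a correlation of +0.47 between reaction energy and progress; under +0.50): in this class the two halves do not part clearly; this step is of the less downhill half. Beside two other classes computed alike, from the most downhill on, each with its median reaction energy and the median of how far the bonds have come at its saddle points: 342 steps of the kind an intramolecular Diels-Alder reaction: -36.4 kcal/mol, 35%; this step's own class, 205 steps: -11.7 kcal/mol, 42%; 167 steps of the kind a [2+2] cycloreversion of a beta-lactone to a ketene and a carbonyl compound: +25.3 kcal/mol, 62%. Of every 100 steps of this step's class 0 have the bond in S5-C3's place further along at the saddle point, 77 the one in O9-C2's place, and in 23 the two are level or no call can be made; in this step O9-C2 is the further along. On a next step of this step's class allow for 2 points to either side of the class's median: eight of ten or more of its steps lie within that.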